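What can be read off the drawing before any energy is known? The reactant `N#CC[C:1]1=[CH:2][C@H:7]2CC[C@@H:4]1[C:3]2=[O:5]` is a bridged ketone. The carbonyl carbon C3, bearing O5, is the one-atom bridge between the bridgeheads C4 and C7. C1 carries the cyanomethyl group and is joined to C4, and C2 is joined to C7. In the step C7-C3 breaks and C4-C3 breaks, which gives the diene `N#CCC1=CCCC=C1` and carbon monoxide `[C-]#[O+]`.

How high would one place the barrier from the structures alone? The forecaster pictured a single pericyclic event without intermediates. It reasoned that the developing diene should help the transition state, but that two sigma bonds would have to stretch and the bridgeheads would have to flatten. The forecaster thought that the cyano group, a saturated carbon away from the pi system, should leave the energetics like those of the parent. For the reaction energy the forecaster expected a clear release, since it reasoned that the bridge would relax, that a conjugated diene would form and that carbon monoxide would be very stable.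

Which number is meant by the barrier has to be fixed before one is quoted: what follows is electronic energy at ωB97M-V/def2-TZVP on geometries from B3LYP-D3(BJ)/def2-SVP in the gas phase wherever nothing else is named, with each barrier counted from the reactant at its lowest located minimum. For this saddle point the calculation finds a barrier in electronic energy above the reactant at its lowest located minimum at ωB97M-V/def2-TZVP//B3LYP-D3(BJ)/def2-SVP in the gas phase that comes to 37.8 kcal/mol. The blind forecast of 31.0 kcal/mol for the barrier in electronic energy above the reactant at its lowest located minimum at ωB97M-V/def2-TZVP//B3LYP-D3(BJ)/def2-SVP in the gas phase lies 6.8 kcal/mol under the calculated value. On the balance between the two sides, the blind forecast of -23.0 kcal/mol for the reaction energy in electronic energy between the separate, relaxed molecules of the two sides at ωB97M-V/def2-TZVP//B3LYP-D3(BJ)/def2-SVP in the gas phase lies 29.9 kcal/mol under the calculated value.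

What else has to be known? Zero-point energy is the vibrational energy that a molecule keeps even in its lowest vibrational state. With this term in place, going from electronic energy to electronic energy with zero-point energy at B3LYP-D3(BJ)/def2-SVP in the gas phase lowers the barrier, counted from the reactant at its lowest located minimum, by 2.5 kcal/mol. Next in the sequence, going from electronic energy to enthalpy at B3LYP-D3(BJ)/def2-SVP in the gas phase lowers the barrier, counted from the reactant at its lowest located minimum, by 2.0 kcal/mol. The harmonic treatment then yields a barrier in free energy (harmonic, 1 atm) above the reactant at its lowest located minimum at ωB97M-V/def2-TZVP//B3LYP-D3(BJ)/def2-SVP in the gas phase that comes to 34.1 kcal/mol. How are the low modes handled? Treated after Grimme, they leave a barrier in free energy (low modes after Grimme, 1 atm) above the reactant at its lowest located minimum at ωB97M-V/def2-TZVP//B3LYP-D3(BJ)/def2-SVP in the gas phase that comes to 34.6 kcal/mol. Which standard state is meant remains to be asked, and the harmonic answer for the other one is a barrier in free energy (harmonic, 1 M) above the reactant at its lowest located minimum at ωB97M-V/def2-TZVP//B3LYP-D3(BJ)/def2-SVP in the gas phase that comes to 34.1 kcal/mol.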